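`C1CO[B:4]([CH2:7][CH:8]=[CH2:2])O1.FC(F)(F)[CH:5]=[O:9]`

The bonds to be made are C2-C5 and B4-O9, and the bond to be broken is C7-B4, in this reaction: `C1CO[B:4]([CH2:7][CH:8]=[CH2:2])O1.FC(F)(F)[CH:5]=[O:9]>>FC(F)(F)[C@H:5]([CH2:2][CH:8]=[CH2:7])[O:9][B:4]1OCCO1`.

The step drawn here, read from left to right, is an allylboration of an aldehyde.

What are the two molecules on the left? One is `[CH2:2]=[CH:8][CH2:7][B:4]1OCCO1`, a five-membered ring of B4, two oxygens and two ring methylene carbons, with an allyl group on B4. In that group C7 is the methylene carbon bonded to boron, C8 is the middle carbon and C2 is the terminal alkene carbon. The other is `[O:9]=[CH:5]C(F)(F)F`, trifluoroacetaldehyde, in which C5 carries one hydrogen, a trifluoromethyl group and a double bond to O9.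

What stands on the right? A single molecule, `C=CC[C@H](OB1OCCO1)C(F)(F)F`, which holds every atom of the two on the left.

Which atoms change partners? B4 passes from C7 to O9 and now carries three oxygens, O9 and the two of its ring. C5 gains C2 as a new neighbour, and it is drawn as a stereocentre with hydrogen, the trifluoromethyl group, O9 and C2 around it.

What becomes of the double bonds? C2-C8 drops to a single bond, C8-C7 rises to a double bond, and O9-C5 drops to a single bond. C7 is now the terminal alkene carbon, and C2 is a methylene carbon.

By reaction energy is meant the difference between the separate, relaxed molecules of the two sides; one set of geometries, optimised at B3LYP-D3(BJ)/def2-SVP, serves both levels; all energies are electronic energies in the gas phase.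

The reaction energy of this step is -53.6 kcal/mol at B3LYP-D3(BJ)/def2-SVP, -47.1 kcal/mol at B3LYP-D3(BJ)/def2-TZVP: the reaction energy shifts by +6.5 kcal/mol.

In this class, with 98 steps counted, the median shift is +6.1 kcal/mol and eight of ten fall between +5.1 kcal/mol and +6.9 kcal/mol; this step is among those counted and lies inside that span.

Given a further step of the class, add 6.1 kcal/mol to its reaction energy at B3LYP-D3(BJ)/def2-SVP to estimate the one at B3LYP-D3(BJ)/def2-TZVP, with a margin of 1.0 kcal/mol (how far that span reaches from its median); that margin is on the change of level alone.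

Applied to this step, the rule turns -53.6 kcal/mol into -47.5 kcal/mol (plus 6.1 kcal/mol); the value computed at B3LYP-D3(BJ)/def2-TZVP is -47.1 kcal/mol, a gap of 0.4 kcal/mol, inside the margin.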